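The forecaster thought at once of a ring closure between an azide and a plain alkene, done in a single event. The two starting molecules are `C=CC[N:2]=[N+:7]=[N-:8]` and `[CH2:5]=[C:6](C)CC`, and the product is `C=CC[N:2]1[N:7]=[N:8][CH2:5][C@:6]1(C)CC`, a five-membered ring with three nitrogens and two carbons. As drawn, N2 carries the allyl group and N8 is the free end of the azide. C6 carries a methyl and an ethyl group, and C5 is the bare methylene end of the alkene. N2-C6 forms and N8-C5 forms, and C6-C5 and N2-N7 each drop to a single bond.

The forecaster reasoned that neither molecule carries a group that would pull or push electrons strongly. It reasoned that the pull between the two would therefore be weak and that the barrier should be high. The forecaster argued that bringing two free molecules into one would add a further penalty in free energy.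

On the geometry, the forecaster pictured the alkene's frontier orbital as weighted toward the unsubstituted carbon C5. It reasoned that the free azide end N8 should pair up well with that carbon, so that N8-C5 would be the closer contact at the saddle point. The forecaster expected N2-C6 to stay clearly longer there, because the doubly substituted carbon should be harder to reach and should carry the smaller orbital weight. The forecaster judged that both contacts would still be well above their final lengths and that both molecules would be only mildly bent. It concluded that the transition state should sit in the middle of the path.

Now to the computed result. To fix the names, partner A is `C=CC[N:2]=[N+:7]=[N-:8]`, which bears N2, N7 and N8, and partner B is `[CH2:5]=[C:6](C)CC`, which bears C5 and C6. In the calculation the path runs in one stage, and the reacting atoms form a ring of five atoms at the saddle point.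

The lengths come next, starting at the substituted carbon. The optimised saddle point has N2-C6 at 2.20 Å at the transition state, and this contact ends as N2-C6 at 1.48 Å at the product end of the path. The blind forecast of 2.40 Å for N2-C6 at the transition state is 0.20 Å longer than the calculated value. At the methylene end the same structure shows N8-C5 at 2.12 Å. For this contact, the forecast of 2.15 Å for N8-C5 is 0.03 Å longer than the calculated value and counts as a hit.

What does it cost to get the two molecules into that shape? A word on conventions is needed here: barriers are counted from the separated molecules; unless something else is named they are given in free energy (low modes after Grimme, 1 M), in the gas phase, at ωB97X-D/def2-TZVP//B3LYP-D3(BJ)/def2-SVP. Splitting the electronic barrier into its parts, the electronic distortion energy of partner B at B3LYP-D3(BJ)/def2-SVP in the gas phase, 8.3 kcal/mol, is smaller than that of partner A, 22.1 kcal/mol. Against that cost stands an electronic interaction energy of -16.5 kcal/mol between the two distorted partners at the transition state at B3LYP-D3(BJ)/def2-SVP in the gas phase. The frontier orbitals can be set side by side as well: the gap from the HOMO of partner B to the LUMO of partner A at B3LYP-D3(BJ)/def2-SVP, 5.9 eV, is smaller than the gap from the HOMO of partner A to the LUMO of partner B at B3LYP-D3(BJ)/def2-SVP, 7.6 eV.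

The choice of method is worth a look before settling on one figure for the climb. The cheap method used for the geometry itself yields a barrier of 26.2 kcal/mol in free energy (low modes after Grimme, 1 M) above the separated molecules at B3LYP-D3(BJ)/def2-SVP in the gas phase. Another functional on the same structures returns a barrier of 33.3 kcal/mol in free energy (low modes after Grimme, 1 M) above the separated molecules at ωB97M-V/def2-TZVP//B3LYP-D3(BJ)/def2-SVP in the gas phase. A polar medium can be tried too: going from the gas phase to the SMD (solvation model based on density) continuum model of acetonitrile at B3LYP-D3(BJ)/def2-SVP, in electronic energy, moves the barrier, counted from the separated molecules, by 0.6 kcal/mol, which counts as about the same. The reference figure of this account is a barrier of 35.0 kcal/mol in free energy (low modes after Grimme, 1 M) above the separated molecules at ωB97X-D/def2-TZVP//B3LYP-D3(BJ)/def2-SVP in the gas phase. On the height of the climb, the blind forecast of 31.0 kcal/mol for the barrier in free energy (low modes after Grimme, 1 M) above the separated molecules at ωB97X-D/def2-TZVP//B3LYP-D3(BJ)/def2-SVP in the gas phase lies 4.0 kcal/mol under the calculated value. The ring closure as a whole has a reaction energy in free energy (low modes after Grimme, 1 M) between the separate, relaxed molecules of the two sides at ωB97X-D/def2-TZVP//B3LYP-D3(BJ)/def2-SVP in the gas phase that comes to -12.5 kcal/mol.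

Last comes the question of where on the path the saddle point lies. Here by bond order is meant the Wiberg bond order in the IAO basis, by charge the IAO charge, at B3LYP-D3(BJ)/def2-SVP. For the two new contacts, N2-C6 stands at 30% of its change in bond order at the transition state, and N8-C5 stands at 38% of its change in bond order. The alkene bond keeps a bond order of 1.52 for C6-C5. Across the pair, on average the two forming bonds stand at 34% of their change in bond order. The blind forecast that the transition state would be central does not hold: this is an early transition state.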